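The methyl member: `CCC[C:4]#[N+:2][S-:9].C[C:3](C)=[CH2:7]>>CCC[C:4]1=[N:2][S:9][CH2:7][C:3]1(C)C`

The methylthio member: `CCC[C:4]#[N+:2][S-:9].CS[C:3](C)=[CH2:7]>>CCC[C:4]1=[N:2][S:9][CH2:7][C@@:3]1(C)SC`

The two reactions drawn here belong to one class: read from left to right, each is a 1,3-dipolar cycloaddition of a nitrile sulfide to an alkene.

Single change: one of the two methyl groups on C3 of the methyl member is a methylthio group in the methylthio member, bonded to C3 through its sulfur. The rest of the drawing is identical. Shared partner in both: `CCC[C:4]#[N+:2][S-:9]`, with a propyl chain on C4, C4 triple-bonded to N2 and N2 bonded to S9, the formal positive charge on N2 and the formal negative charge on S9. The alkene is `[CH2:7]=[C:3](C)C` for the methyl member and `[CH2:7]=[C:3](C)SC` for the methylthio member; in each, C3 is double-bonded to the terminal methylene carbon C7.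

Two bonds form in both reactions: C4-C3 and S9-C7. No bond is drawn as breaking outright. C3-C7 drops to a single bond, and C4-N2 goes from triple to double. Note for later: the changed group stands directly on C3, a reacting atom that gains a bond.

Products: `CCC[C:4]1=[N:2][S:9][CH2:7][C:3]1(C)C` for the methyl member and `CCC[C:4]1=[N:2][S:9][CH2:7][C@@:3]1(C)SC` for the methylthio member, each a five-membered ring of C4, N2, S9, C7 and C3, with the propyl chain on C4. The methylthio member's product has a stereocentre at C3, drawn as one enantiomer.

One set of geometries, from B3LYP-D3(BJ)/def2-SVP, serves both levels; the zero of both barriers is the separated molecules; all barriers here are electronic energies in the gas phase; gaps of 1.0 kcal/mol or less are left uncalled.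

The methyl member's barrier stands at 8.7 kcal/mol and the methylthio member's at 5.3 kcal/mol at B3LYP-D3(BJ)/def2-SVP, a gap of 3.4 kcal/mol with the methylthio member as the lower.

At ωB97M-V/def2-TZVP the barrier is 13.6 kcal/mol for the methyl member and 10.5 kcal/mol for the methylthio member: the two lie 3.1 kcal/mol apart, and the methylthio member has the lower barrier.

The methyl member's barrier moves by +4.9 kcal/mol from B3LYP-D3(BJ)/def2-SVP to ωB97M-V/def2-TZVP, the methylthio member's by +5.2 kcal/mol: the gap (the methylthio member's barrier less the methyl member's) goes from -3.4 kcal/mol to -3.1 kcal/mol and so moves by 0.3 kcal/mol.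

Across 523 counted pairs of 366 reactions in this class, a single barrier moves by a median of 5.1 kcal/mol, the gap of a pair by a median of 0.4 kcal/mol, signs left aside; eight of ten gaps stay within 0.8 kcal/mol; counted over the 284 pairs whose gap is called at B3LYP-D3(BJ)/def2-SVP: the same order at ωB97M-V/def2-TZVP in 243, the other order in none, too close to call in 41; this pair is among those counted.

Where a further pair of the class comes in, the gap at B3LYP-D3(BJ)/def2-SVP stands for the gap at ωB97M-V/def2-TZVP, give or take 0.8 kcal/mol in eight cases of ten; against a gap's 0.4 kcal/mol, a barrier's own median move is 5.1 kcal/mol: twice as much or more; what is counted is what the change of level does to a pair's gap, not the error of either level.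

With 0.3 kcal/mol, the move of this pair's gap lies within the allowance of 0.8 kcal/mol; and the order stands: the lower barrier is the methylthio member's at B3LYP-D3(BJ)/def2-SVP and at ωB97M-V/def2-TZVP.

How often such an estimate holds was counted on some computed cases of the class; for further cases it may hold less often.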